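How far off was a forecast drawn from the structures alone for this four-membered ring closure?

Let us start with what the forecaster had in front of it. It could see the two structures, the bonds that change, the level of theory, the medium and the question asked. It could see no number of the calculation: no energy, no length, no bond order. You can stand in the same place. Partner A is `[O:9]=[CH:2]O`, which bears C2 and O9, and partner B is `C/[N:1]=[N:3]/O`, which bears N1 and N3. On partner B, N1 carries the methyl group, N3 carries the hydroxyl group, and the two nitrogens share a double bond. On partner A, C2 carries a hydroxyl group and a double bond to O9. Two new bonds form, N1-C2 and N3-O9. C2-O9 drops to a single bond, and N3-N1 drops to a single bond. The product as drawn has a four-membered ring.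

Now follow the reasoning from there. The forecaster reasoned that two double bonds adding across each other in one concerted act would be orbitally unfavourable, which should push the barrier up. The forecaster thought polarity should settle the lengths of the new bonds. It reasoned that C2 would be electrophilic, and that N1 would be the more nucleophilic end of the nitrogen pair. It reasoned that the hydroxyl group on N3 would pull density toward its own side, which should make N3 the better partner for O9. The forecaster expected N1-C2 to be clearly taking shape at the transition state, and it expected N3-O9 to be a contact still short of its final value but already oriented for closure.

Then came the product. The forecaster judged that the product would pay for its weak nitrogen-oxygen single bond and its small ring with the loss of a strong carbonyl double bond. It inferred that the step should be uphill or at best near thermoneutral. It reasoned that an uphill ring closure of this kind would have a late transition state, with the ring nearly formed. It concluded that the orbital cost, the lost carbonyl and the ring should all weigh on the barrier.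

Now we open the calculation, and we begin at the saddle point itself. It has a single imaginary frequency of 858i cm-1, and the path runs in one stage. N1-C2 makes up 38% of the stretching of the two forming bonds in the imaginary mode, and N3-O9 makes up 62% of the stretching of the two forming bonds in the imaginary mode.

Take the carbon-nitrogen contact. The optimised structure has N1-C2 measuring 1.61 Å at the transition state. The forecast of 1.85 Å for N1-C2 came out 0.24 Å too long. For scale, the same bond comes to N1-C2 measuring 1.46 Å at the product end of the path.

Turn next to the nitrogen-oxygen contact. Here the saddle point has N3-O9 measuring 2.01 Å at the transition state. The forecast of 2.05 Å for N3-O9 came out 0.04 Å too long, which counts as a hit. For scale again, the path ends with N3-O9 measuring 1.47 Å at the product end of the path.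

Bond orders give a second view of the same structure, and the charges are IAO charges and the bond orders are of Wiberg's kind, in the IAO basis, at B3LYP-D3(BJ)/def2-SVP. The two forming bonds show a bond order of 0.71 for N1-C2 at the transition state and a bond order of 0.41 for N3-O9. The other two bonds of the ring show a bond order of 1.14 for C2-O9 and a bond order of 1.21 for N3-N1. Put as progress, N1-C2 has made 74% of its change in bond order, and N3-O9 has made 44% of its change in bond order. The two forming bonds have made 59% of their change in bond order on average, with a synchronicity of 0.75 at the transition state. N1-C2 is further along than N3-O9 at the transition state. The blind forecast that the transition state would be late does not hold: the transition state is central.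

You may also want to see the electrons of the two partners. The frontier levels include the HOMO of partner B at -6.9 eV at B3LYP-D3(BJ)/def2-SVP and the LUMO of partner A at -0.1 eV at B3LYP-D3(BJ)/def2-SVP. The gap from the HOMO of partner A to the LUMO of partner B at B3LYP-D3(BJ)/def2-SVP, 7.3 eV, is larger than the gap from the HOMO of partner B to the LUMO of partner A at B3LYP-D3(BJ)/def2-SVP, 6.8 eV. Charge moves between the molecules on the way up: partner B has given up 0.18 e of charge at the transition state, and partner A has taken up 0.18 e of charge at the transition state.

The height of the climb remains, and for that you need the convention. Barriers are counted from the separated molecules; unless something else is named they are given in electronic energy, in the gas phase, at ωB97M-V/def2-TZVP//B3LYP-D3(BJ)/def2-SVP. For this step, the barrier in electronic energy above the separated molecules in the gas phase, always with the saddle point and the minima on both sides as optimised at B3LYP-D3(BJ)/def2-SVP, comes to 72.1 kcal/mol at B3LYP-D3(BJ)/def2-SVP, 79.0 kcal/mol at M06-2X/def2-TZVP and 76.3 kcal/mol at ωB97M-V/def2-TZVP. The blind forecast of 38.0 kcal/mol for the barrier in electronic energy above the separated molecules at ωB97M-V/def2-TZVP//B3LYP-D3(BJ)/def2-SVP in the gas phase came out 38.3 kcal/mol too low.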